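`Fc1c(F)c(F)c([N:7]=[N+:3]=[N-:5])c(F)c1F.C[C:2]#[C:6]Br>>C[c:2]1[n:7](-c2c(F)c(F)c(F)c(F)c2F)[n:3][n:5][c:6]1Br`

`CC(C)(C)[N:7]=[N+:3]=[N-:5].C[C:2]#[C:6]Br>>CC(C)(C)[n:7]1[n:3][n:5][c:6](Br)[c:2]1C`

Each of the two reactions drawn here, read from left to right, is a 1,3-dipolar cycloaddition of an azide to an alkyne.

The single change between the two structures is the group on N7: a pentafluorophenyl ring in the pentafluorophenyl member, a tert-butyl group in the tert-butyl member. In the pentafluorophenyl member N7 is bonded to one carbon of a benzene ring whose other five carbons each carry fluorine. In the tert-butyl member N7 is bonded to a quaternary carbon carrying three methyl groups. Everything else in the drawing is shared. The azide is the chain N7, N3, N5, drawn with a formal plus charge on the middle atom N3 and a formal minus charge on the terminal atom N5. The partner in both members is a small bromoalkyne: the triple bond C2-C6, a methyl group on C2, a bromine on C6. Two new bonds form, N7-C2 and N5-C6, and no bond breaks as drawn. C2-C6 stops being a triple bond and becomes a ring bond; N3-N5 also ends up as a ring bond. The changed group sits directly on N7, an atom that gains a bond, and its own attachment to N7 stays in place. Each product is a neutral five-membered triazole ring running N7, N3, N5, C6, C2. C2 keeps the methyl group, C6 keeps the bromine, and N7 keeps the varied group, right next to the methyl-bearing carbon.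

Every barrier below is computed at B3LYP-D3(BJ)/def2-SVP in the gas phase; a gap is called only where it is larger than 1.0 kcal/mol; each structure is optimised at B3LYP-D3(BJ)/def2-SVP, and the harmonic frequencies are computed on it at the same level; for either member a barrier is the height above the separated molecules; a free energy here means 298.15 K and an ideal gas at 1 atm for every molecule; from two separated molecules a barrier in free energy also counts the free motion that is lost when the two move as one at the saddle point, which the electronic energy leaves out.

The barriers in electronic energy are 14.1 kcal/mol for the pentafluorophenyl member and 17.6 kcal/mol for the tert-butyl member, a gap of 3.5 kcal/mol with the pentafluorophenyl member as the lower.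

In free energy the calculation gives 26.6 kcal/mol for the pentafluorophenyl member and 29.8 kcal/mol for the tert-butyl member; between the two lies a gap of 3.2 kcal/mol, the pentafluorophenyl member being the lower.

With the change of the kind of energy the pentafluorophenyl member's barrier moves by +12.5 kcal/mol and the tert-butyl member's by +12.2 kcal/mol: the gap (the tert-butyl member's barrier less the pentafluorophenyl member's) goes from +3.5 kcal/mol to +3.2 kcal/mol and so moves by 0.3 kcal/mol.

Across 510 counted pairs of 385 reactions in this class, a gap moves by 0.5 kcal/mol in the median where a barrier moves by 12.4 kcal/mol (sizes alone), and by 1.0 kcal/mol or less in eight pairs of ten; of the 267 pairs whose gap is called in electronic energy, the order in free energy is the same in 201, the reverse in 3 and too close to call in 63; this pair is one of those counted.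

If a further pair of this class is in question, take the gap in electronic energy as the estimate of the gap in free energy, usually to within 1.0 kcal/mol; the barriers themselves move at least twice as far: 12.4 kcal/mol in the median against 0.5 kcal/mol; these numbers leave aside how near the harmonic treatment comes to the truth.

This pair's gap moves by 0.3 kcal/mol, within the allowance of 1.0 kcal/mol; the pair's order holds: the pentafluorophenyl member has the lower barrier in electronic energy and in free energy.

How often such an estimate holds was counted on some computed cases of the class; for further cases it may hold less often.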